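On the board we have `Brc1ccc([C:9]#[CH:5])cc1.C[B:2](Cl)[Cl:4]>>C[B:2](Cl)/[CH:5]=[C:9](/c1ccc(Br)cc1)[Cl:4]`. Two bonds have to form, C5-B2 and C9-Cl4, and one has to break, B2-Cl4. C5-C9 drops to a double bond. C5 is the alkyne carbon that carries the hydrogen, and C9 is the one that carries the ring with its bromine. Boron keeps its methyl group and its other chlorine, so Cl4 ends up on C9 and B2 ends up on C5. The step drawn here, read from left to right, is a haloboration of an alkyne, boron and the halogen adding to one side over four centres.

We locate the saddle point and the minima on both sides once, at B3LYP-D3(BJ)/def2-SVP, and every other level we try is a single point on those structures. How high is the barrier at the level of the geometry? How far does that number differ from level to level on this one saddle point, and what becomes of the reaction energy?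

The setting, unless another is named: electronic energy, B3LYP-D3(BJ)/def2-SVP, the gas phase, with a barrier measured from the separated molecules. With that settled, the calculation finds a barrier of 9.3 kcal/mol above the separated molecules, in electronic energy at B3LYP-D3(BJ)/def2-SVP in the gas phase. For the step from end to end we write down a reaction energy that comes to -19.6 kcal/mol between the separate, relaxed molecules of the two sides, in electronic energy at B3LYP-D3(BJ)/def2-SVP in the gas phase.

Now we hold the basis set and take the dispersion term off. The saddle point comes out with a barrier of 16.4 kcal/mol above the separated molecules, in electronic energy at B3LYP/def2-SVP//B3LYP-D3(BJ)/def2-SVP in the gas phase. For the step as a whole we note a reaction energy that comes to -12.9 kcal/mol between the separate, relaxed molecules of the two sides, in electronic energy at B3LYP/def2-SVP//B3LYP-D3(BJ)/def2-SVP in the gas phase. Going from B3LYP-D3(BJ)/def2-SVP to B3LYP/def2-SVP//B3LYP-D3(BJ)/def2-SVP, in electronic energy in the gas phase, raises the barrier, counted from the separated molecules, by 7.1 kcal/mol.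

Next we leave the dispersion term off and swap the basis set. On the same structures we now have a barrier of 14.3 kcal/mol above the separated molecules, in electronic energy at B3LYP/6-31G(d)//B3LYP-D3(BJ)/def2-SVP in the gas phase. The two sides of the step are separated by a reaction energy that comes to -14.1 kcal/mol between the separate, relaxed molecules of the two sides, in electronic energy at B3LYP/6-31G(d)//B3LYP-D3(BJ)/def2-SVP in the gas phase. Going from B3LYP-D3(BJ)/def2-SVP to B3LYP/6-31G(d)//B3LYP-D3(BJ)/def2-SVP, in electronic energy in the gas phase, raises the barrier, counted from the separated molecules, by 5.0 kcal/mol.

We put the dispersion term back on that same basis set. The saddle point now stands at a barrier of 7.2 kcal/mol above the separated molecules, in electronic energy at B3LYP-D3(BJ)/6-31G(d)//B3LYP-D3(BJ)/def2-SVP in the gas phase. Beside it we write a reaction energy that comes to -20.8 kcal/mol between the separate, relaxed molecules of the two sides, in electronic energy at B3LYP-D3(BJ)/6-31G(d)//B3LYP-D3(BJ)/def2-SVP in the gas phase. Going from B3LYP-D3(BJ)/def2-SVP to B3LYP-D3(BJ)/6-31G(d)//B3LYP-D3(BJ)/def2-SVP, in electronic energy in the gas phase, lowers the barrier, counted from the separated molecules, by 2.1 kcal/mol.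

One basis set remains, with the dispersion term kept on. The single point on the saddle structure yields a barrier of 11.8 kcal/mol above the separated molecules, in electronic energy at B3LYP-D3(BJ)/def2-TZVP//B3LYP-D3(BJ)/def2-SVP in the gas phase. The minima on both sides give us a reaction energy that comes to -16.4 kcal/mol between the separate, relaxed molecules of the two sides, in electronic energy at B3LYP-D3(BJ)/def2-TZVP//B3LYP-D3(BJ)/def2-SVP in the gas phase. Going from B3LYP-D3(BJ)/def2-SVP to B3LYP-D3(BJ)/def2-TZVP//B3LYP-D3(BJ)/def2-SVP, in electronic energy in the gas phase, raises the barrier, counted from the separated molecules, by 2.5 kcal/mol.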